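The forecaster's first thought went to the drawn step, `CS[c:3]1o[cH:8][cH:5][cH:6]1.c1coc(C[CH:9]=[O:7])c1>>CS[C@:3]12O[C@H:8]([CH:5]=[CH:6]1)[O:7][C@@H:9]2Cc1ccco1`. As drawn, from left to right, this step is a hetero-Diels-Alder reaction of a diene with a heterodienophile. In the drawing, partner A is `CS[c:3]1[cH:6][cH:5][cH:8]o1`, which bears C3, C5, C6 and C8, and partner B is `[O:7]=[CH:9]Cc1ccco1`, which bears O7 and C9.

Which bonds have to change? C3 carries the methylthio group and stands next to the ring oxygen. C8 is the ring carbon on the other side of that oxygen, and C5 and C6 lie between them. C9 is the aldehyde carbon, linked through a methylene group to a second furan ring, and O7 is its oxygen. Two bonds form, C3-C9 and C8-O7. C9-O7 drops to a single bond. C3-C6 and C5-C8 drop to single bonds, and C6-C5 rises to a double bond. The ring oxygen stays bonded to C3 and C8 and becomes a bridge in the product.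

How hard should this step be? The forecaster reasoned that the ring of partner A was a reluctant diene. It reasoned that an aldehyde with no acid catalyst would be a weak partner. The methylthio group on C3 should ease the step only in part. The forecaster inferred its figure for the barrier from these points.

How long should the forming bonds be at the transition state? The forecaster expected the two bonds to differ. It expected C3-C9 to be the shorter because C9 would be an electrophilic carbon and because it mistook C3 for the end that sulfur activates, which is really the far end, C8. It expected C8-O7 to stay longer because O7 would be a poor nucleophile and, on that mistaken view of the sulfur, C8 would be the less activated end of the ring.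

Where on the path should the transition state lie? The forecaster assumed that the step would be roughly thermoneutral. It reasoned that the ring would trade its stabilisation for two new sigma bonds. It expected the transition state to sit midway between the two ends.

How high is the climb in the calculation? From the reactants to the product, the path runs in one stage. The level is ωB97M-V/def2-TZVP//B3LYP-D3(BJ)/def2-SVP in the gas phase, the energies are given in electronic energy and a barrier is counted from the separated molecules, unless something else is named. Keeping the structures of the saddle point and of the minima on both sides as B3LYP-D3(BJ)/def2-SVP gave them, the barrier in electronic energy above the separated molecules in the gas phase is 20.0 kcal/mol at B3LYP-D3(BJ)/def2-SVP, 24.2 kcal/mol at B3LYP-D3(BJ)/def2-TZVP, 16.5 kcal/mol at PBE0-D3(BJ)/def2-SVP, 22.8 kcal/mol at ωB97X-D/6-311+G(d,p) and 21.6 kcal/mol at ωB97M-V/def2-TZVP. The blind forecast of 27.0 kcal/mol for the barrier in electronic energy above the separated molecules at ωB97M-V/def2-TZVP//B3LYP-D3(BJ)/def2-SVP in the gas phase was 5.4 kcal/mol too high.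

What does each partner pay on the way up? Both molecules must bend into the shape they have at the saddle point, and the electronic distortion energy of partner B at B3LYP-D3(BJ)/def2-SVP in the gas phase, 21.1 kcal/mol, is smaller than that of partner A, 30.1 kcal/mol. Between the bent molecules the calculation finds an electronic interaction energy of -31.3 kcal/mol between the two distorted partners at the transition state at B3LYP-D3(BJ)/def2-SVP in the gas phase.

Which way does charge run? The separated partners offer the HOMO of partner A at -6.0 eV at B3LYP-D3(BJ)/def2-SVP and the LUMO of partner B at -0.9 eV at B3LYP-D3(BJ)/def2-SVP. Taking the two possible pairings of filled and empty orbital, the gap from the HOMO of partner A to the LUMO of partner B at B3LYP-D3(BJ)/def2-SVP, 5.1 eV, is smaller than the gap from the HOMO of partner B to the LUMO of partner A at B3LYP-D3(BJ)/def2-SVP, 6.1 eV. Bond orders are Wiberg bond orders in the IAO basis and charges are IAO charges, at B3LYP-D3(BJ)/def2-SVP. At the saddle point, partner A has given up 0.27 e of charge at the transition state, and partner B has taken up 0.27 e of charge at the transition state.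

What do the forming bonds look like? The saddle point is endo, and its reacting atoms form a ring of six atoms. The carbon-carbon bond comes with C3-C9 at 1.58 Å at the product end of the path and C3-C9 at 1.91 Å at the transition state. For that bond, the forecast of 2.05 Å for C3-C9 was 0.14 Å too long, which counts as a hit. The carbon-oxygen bond comes with C8-O7 at 1.45 Å at the product end of the path and C8-O7 at 1.95 Å at the transition state. The forecast of 2.40 Å for C8-O7 was 0.45 Å too long.

How far have the bonds changed at this point? The new bonds show a bond order of 0.56 for C3-C9 and a bond order of 0.40 for C8-O7. The ring of partner A has a bond order of 1.63 for C6-C5, a bond order of 1.17 for C3-C6 and a bond order of 1.22 for C5-C8, and the aldehyde keeps a bond order of 1.34 for C9-O7. C3-C9 stands at 61% of its change in bond order, and C8-O7 stands at 44% of its change in bond order. On average the two forming bonds stand at 52% of their change in bond order. As to the place of the saddle point on the path, the blind forecast that the transition state would be central holds: this is a central transition state.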